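On the nitrile oxide `CC[C:2]#[N+:8][O-:9]` an ethyl group sits on C2, and C2 is triple-bonded to N8, which carries the formal plus charge and holds O9, which carries the formal minus charge. On the alkene `C/[CH:3]=[CH:4]/C=O` a methyl group sits on C3 and an aldehyde group sits on C4. The product as drawn is `CC[C:2]1=[N:8][O:9][C@H:4](C=O)[C@H:3]1C`.

Reading across the arrow, the chain C2, N8, O9 supplies three ring atoms and the double bond supplies two, so the product has a five-membered ring with nitrogen and oxygen side by side. Two bonds form: C2-C3 and O9-C4. C2-N8 drops to a double bond, the one double bond left in the ring. C3-C4 drops to a single bond.

The alkene has two different ends, so the partners can line up in two ways, and the drawn product tells me which way this is: O9 lands on the carbon with the aldehyde, and C2 lands on the carbon with the methyl. On the finished ring, then, the aldehyde group stands on C4 right next to the ring oxygen, the methyl group stands on C3, and the ethyl group stays on C2. None of these three groups has a bond that changes as drawn. The aldehyde comes through intact, and that is the part I want to carry forward. C3 and C4 both end up as stereocentres.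

All of this is one step with one saddle point. At that saddle point the reacting atoms form a ring of five atoms, and the aldehyde's carbonyl group is s-cis to the reacting C3-C4 double bond.

No structure was relaxed in a solvent: each number there rests on single points at the gas-phase geometries and is set against the gas phase; energies are electronic, at B3LYP-D3(BJ)/def2-SVP, the barrier counted from the complex of the two partners; 0.5 kcal/mol or less counts as about the same.

For the step that joins the two partners the calculation gives a barrier of 14.2 kcal/mol in the gas phase.

Acetonitrile raises the barrier by 0.1 kcal/mol in the conductor-like model and raises it by 0.3 kcal/mol in SMD: both count as about the same as in the gas phase.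

Toluene raises the barrier by 0.1 kcal/mol in the conductor-like model and raises it by 0.7 kcal/mol in SMD: the first counts as about the same as in the gas phase.

Acetonitrile and toluene leave the barrier about where the other does, 0.0 kcal/mol apart, both in the conductor-like model.

The charges are IAO charges.

The labelled atoms are C2, N8 and O9 of the nitrile oxide and C3 and C4 of the alkene, and at them C2-C3 and O9-C4 form, C2-N8 drops to a double bond and C3-C4 drops to a single bond.

The labelled atoms bear 0.12 e less charge, whatever its sign, at the transition state than at the reactant end of the path.

Take 100 steps computed alike whose labelled atoms bear over 0.10 e less charge, signs aside, at the transition state: acetonitrile in the conductor-like model lowers the barrier in 31 of them, leaves it about the same in 36 and raises it in 33; this step is among the 36 with about the same barrier; in SMD acetonitrile leaves this step's barrier about the same.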